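Bonds to make in `O=C1CC[N+:9](=[CH2:8])[N-:2]1.C[N:1]=[CH2:7]>>C[N:1]1[CH2:8][N:9]2CCC(=O)[N:2]2[CH2:7]1`: C8-N1 and N2-C7. Both are new sigma bonds, and nothing on the drawing has to break. C8-N9 drops to a single bond. N1-C7 drops to a single bond as well.

The step drawn here, read from left to right, is a 1,3-dipolar cycloaddition of an azomethine imine to an imine.

Partner A is `[CH2:8]=[N+:9]1CCC(=O)[N-:2]1`, which bears N2, C8 and N9, and partner B is `[CH2:7]=[N:1]C`, which bears N1 and C7.

Now the groups around the reacting atoms. In partner A, N2 carries the formal minus charge and is bonded to N9 and to the carbonyl carbon. N9 carries the formal plus charge and is bonded to N2, to C8 and to a ring methylene. C8 is a bare methylene end. In partner B, N1 carries a methyl group and C7 is a bare methylene end. So the new links pair one methylene end with each nitrogen end: C8 goes to N1, C7 goes to N2. Both formal charges are gone from the drawn product. The product has two five-membered rings that share one bond.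

Open points for later me: how long are the new bonds at the saddle point, how far has each come, where does that point lie between the two ends, which partner gives electrons, and how high is the climb?

Geometry comes next. The transition state here has the exo shape, and the optimised structure has lengths of 1.98 Å for C8-N1 and 2.17 Å for N2-C7 at the transition state. It also carries a single imaginary frequency of 409i cm-1. How is the stretching shared out in that mode? C8-N1 makes up 72% of the stretching of the two forming bonds in the imaginary mode, and N2-C7 makes up 28% of the stretching of the two forming bonds in the imaginary mode.

For bond changes, a convention note: the charges are IAO charges and the bond orders are of Wiberg's kind, in the IAO basis, at B3LYP-D3(BJ)/def2-SVP. How far has each new bond come? C8-N1 stands at 45% of its change in bond order at the transition state, and N2-C7 stands at 35% of its change in bond order. What about the two drawn double bonds? The saddle point has C8-N9 with a bond order of 1.37 and N1-C7 with a bond order of 1.55. Where does that place it between the two ends? This is a central transition state. Does anything intervene along the way? In the calculation, the path has a single stage.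

On to energies, with the convention written down once: the level is ωB97M-V/def2-TZVP//B3LYP-D3(BJ)/def2-SVP in the gas phase and the energies are given in electronic energy, unless something else is named; a barrier is counted from the complex of the two partners. Which pairing of frontier orbitals has the narrower gap, and so which partner gives electrons? Here the orbitals say that the gap from the HOMO of partner A to the LUMO of partner B at B3LYP-D3(BJ)/def2-SVP, 6.0 eV, is larger than the gap from the HOMO of partner B to the LUMO of partner A at B3LYP-D3(BJ)/def2-SVP, 5.2 eV.

How high is the climb? The calculation finds a 17.1 kcal/mol barrier in electronic energy above the complex of the two partners at ωB97M-V/def2-TZVP//B3LYP-D3(BJ)/def2-SVP in the gas phase.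

Where does the step end? The two minima are separated by a reaction energy in electronic energy between the minima at the two ends of the path at ωB97M-V/def2-TZVP//B3LYP-D3(BJ)/def2-SVP in the gas phase that comes to -29.0 kcal/mol.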